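The drawing holds everything needed to see which groups sit on the reacting atoms: `O=[C:9]=[CH:4]/[CH:8]=[CH:3]\[CH:7]=[CH:2]\OC(F)(F)F>>O=[C:9]1[CH:4]=[CH:8][CH:3]=[CH:7][C@H:2]1OC(F)(F)F`. C2, at one end of the open chain, bears one hydrogen and a trifluoromethoxy group, an oxygen that carries a trifluoromethyl group. C9, at the other end, bears no hydrogen: it is the central carbon of the ketene, doubly bonded to its oxygen and to C4. Next to C9, the ketene carbon C4 bears one hydrogen. Next to C2, C7 also bears one hydrogen, and so do C8 and C3 between them. The trifluoromethoxy group stands directly on C2, a reacting atom, and the ketene oxygen stands directly on C9, the other end of the new bond.

The step drawn here, read from left to right, is a six-electron ring closure of a dienylketene to a cyclohexa-2,4-dienone.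

Which bond is new? C9-C2 forms, and it joins the two ends of the chain. Counting round from C9 through C4, C8, C3 and C7 to C2 gives six atoms, so the product has a six-membered carbon ring. The oxygen on C9 stays outside that ring as a carbonyl oxygen, and the trifluoromethoxy group stays outside it on C2.

What happens to the bonds along the chain? Each of the other five listed bonds changes its order. C9-C4 drops to a single bond. C4-C8 rises to a double bond. C8-C3 drops to a single bond. C3-C7 rises to a double bond. C7-C2 drops to a single bond. No bond breaks as drawn: the same chain of atoms is present on both sides, now closed by one extra link.

What do the two end atoms become? C9 is a ring carbonyl carbon in the product, bonded to its oxygen, to C4 and to C2. C2 has four singly bonded neighbours in the product: its hydrogen, the oxygen of the trifluoromethoxy group, C7 and C9. It is drawn as a stereocentre. The group that stood at the end of the open chain now stands on the ring carbon next to the carbonyl carbon, and the ring holds two double bonds, C4-C8 and C3-C7.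

How far a bond has come means the share that it has made of its change in Wiberg bond order between the path's two ends; energies are electronic, at B3LYP-D3(BJ)/def2-SVP, in the gas phase, counted from the minimum at the reactant end of the path. 7.3 kcal/mol up to the saddle point, -23.4 kcal/mol from end to end of the path. The saddle point has C9-C2 at 2.20 Å (bond order 0.27). There the forming bond has come 28% of its way; in its class, 94 steps computed alike, the median is 28% and eight of ten lie between 25% and 29%: this step lies at that median. Cut in two at their median reaction energy, -28.2 kcal/mol, these steps stand so: the more downhill half has its saddle points at a median of 27%, the other half at 28%: within a point of each other: in this class the two halves do not part; this step is of the less downhill half. Three classes computed alike, in the order of their median reaction energies, each with that median and with the median of how far the bonds have come at its saddle points: a 1,3-dipolar cycloaddition of a sulfine (a thiocarbonyl oxide) to an alkyne, 405 steps: -57.5 kcal/mol, 30%; this step's class, 94 steps: -28.2 kcal/mol, 28%; an electrocyclic ring opening of a cyclobutenone to a vinylketene, 632 steps: -1.5 kcal/mol, 59%. A next step of this step's class has 3 points to allow for around the class's median: eight of ten or more of its steps keep within that. At the more reliable ωB97M-V/def2-TZVP the median reaction energy for the 1,3-dipolar cycloaddition of a sulfine to an alkyne would be about -50 kcal/mol in place of -57.5 kcal/mol.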